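Two bonds have to change in `CC(=O)OC[S@@:9](=O)[O:7][CH2:1][C:4]#[CH:3]>>CC(=O)OC[S@:9](=O)([CH:3]=[C:4]=[CH2:1])=[O:7]`: C3-S9 forms and C1-O7 breaks. As drawn, from left to right, this step is a [2,3] rearrangement of a propargyl sulfinate to an allenyl sulfone.

What stands around these bonds can be read from the drawing. C3 is the terminal alkyne carbon and carries one hydrogen. C1 is a methylene between C4 and O7. S9 holds O7, a second oxygen and a methylene that bears the ester group. O7 stays on S9 from one side of the arrow to the other, and in the product O7-S9 rises to a double bond, while C4-C1 gains double-bond character and C3-C4 drops from a triple to a double bond. The open question is one of timing: does the new bond to C3 take shape while C1-O7 is still intact, or do the two change at one pace?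

The calculation locates a saddle point with a single imaginary frequency of 166i cm-1, and there the reacting atoms form a ring of five atoms. Its two decisive distances are 1.93 Å for C3-S9 and 1.56 Å for C1-O7 at the transition state. For comparison, the ends of the path have C1-O7 measuring 1.43 Å at the reactant end of the path and C3-S9 measuring 1.80 Å at the product end of the path.

How far has each bond come? In what follows, by bond order is meant the Wiberg bond order in the IAO basis, by charge the IAO charge, at B3LYP-D3(BJ)/def2-SVP. Here C3-S9 has covered 85% of the way to its product bond order at the transition state, and C1-O7 has covered 20% of the way to its product bond order. At the transition state, C3-S9 is further along than C1-O7. The motion across the saddle point tells the same thing in another coordinate: of the stretching of the two forming and breaking bonds in the imaginary mode, C3-S9 makes up 91%.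

Where between reactant and product does this structure lie? On average the two forming and breaking bonds stand at 52% of their change in bond order at the transition state, and the transition state is central.

What has happened meanwhile in the carbon chain? The saddle point has C3-C4 with a bond order of 2.05 at the transition state and C4-C1 with a bond order of 1.17.

Where do electrons shift as S9 meets C3? S9 carries 1.22 e on S9 at the reactant end of the path and 1.63 e on S9 at the transition state. C3 carries -0.21 e on C3 at the reactant end of the path and -0.38 e on C3 at the transition state.

That leaves the energy. For what comes now, unless something else is named, barriers are counted from the minimum at the reactant end of the path and given in electronic energy, in the gas phase, at ωB97M-V/def2-TZVP//B3LYP-D3(BJ)/def2-SVP. How high is the climb to the saddle point? The calculation puts it as a barrier that comes to 27.2 kcal/mol in electronic energy above the minimum at the reactant end of the path at ωB97M-V/def2-TZVP//B3LYP-D3(BJ)/def2-SVP in the gas phase.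

Where does the step end? Its balance is a -13.7 kcal/mol reaction energy in electronic energy between the minima at the two ends of the path at ωB97M-V/def2-TZVP//B3LYP-D3(BJ)/def2-SVP in the gas phase.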